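In the methyl member the ketene is `C[CH:4]=[C:1]=O`, and a methyl group sits on its terminal carbon C4. In the fluoro member the ketene is `O=[C:1]=[CH:4]F`, and a fluorine atom sits on C4. The central ketene carbon C1, which bears the ketene oxygen, is the direct neighbour of C4. In both members the partner is the aldehyde `[O:6]=[CH:3]c1cc(F)cc(F)c1`, whose carbonyl carbon is C3 and whose carbonyl oxygen is O6. Two bonds form, C4-C3 and C1-O6. C4-C1 drops to a single bond, and C3-O6 drops to a single bond. The products are the lactones `C[C@H]1C(=O)O[C@H]1c1cc(F)cc(F)c1` and `O=C1O[C@@H](c2cc(F)cc(F)c2)[C@H]1F`. The varied group therefore stands on an atom that gains a bond, and next to another.

From the structures the forecaster expected the barrier to depend chiefly on how good an acceptor C1 would be for the lone pair of O6. The forecaster reasoned that only the ketene side would matter because the aldehyde was the same in both members. The forecaster reasoned that fluorine would pull electron density out of the cumulated system and make C1 a better acceptor, and that a methyl group would do the opposite. The forecaster concluded that the fluoro member would have the lower barrier, and it also guessed the size of the gap.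

Unless something else is named, an energy here is an electronic energy at ωB97M-V/def2-TZVP on geometries from B3LYP-D3(BJ)/def2-SVP in the gas phase, and a barrier is counted from the separated molecules. As to the ranking of the two members, the blind forecast that the fluoro member would have the lower barrier holds: the barrier in electronic energy above the separated molecules at ωB97M-V/def2-TZVP//B3LYP-D3(BJ)/def2-SVP in the gas phase for the methyl member, 24.3 kcal/mol, is higher than that for the fluoro member, 13.3 kcal/mol. The blind forecast of 3.0 kcal/mol for the gap by which the fluoro member would lie below the other, both barriers taken in electronic energy above the separated molecules at ωB97M-V/def2-TZVP//B3LYP-D3(BJ)/def2-SVP in the gas phase, came out 8.0 kcal/mol too small. Between the two members, the barrier in electronic energy above the separated molecules at ωB97M-V/def2-TZVP//B3LYP-D3(BJ)/def2-SVP in the gas phase of the methyl member lies 11.0 kcal/mol above that of the fluoro member.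

The next question concerns the transition states, and the bond at the substituted carbon comes up for inspection. The optimised structures have C4-C3 at 2.44 Å and C1-O6 at 1.72 Å at the transition state of the methyl member, and C4-C3 at 2.45 Å and C1-O6 at 1.80 Å at the transition state of the fluoro member. For the progress of the bonds, the bond orders are of Wiberg's kind, in the IAO basis, at B3LYP-D3(BJ)/def2-SVP. The two members are about the same in the C4-C3 distance and the share of its change in bond order that C4-C3 has made, all at the transition state.

The other forming bond joins the central carbon to the aldehyde oxygen. For C1-O6, the share of its change in bond order that C1-O6 has made at the transition state of the methyl member, 47%, is larger than that at the transition state of the fluoro member, 39%. Within the methyl member, at the transition state of the methyl member, C1-O6 is further along than C4-C3. On the position along the path, the transition state is early in both members. At the end of the step, the reaction energy in electronic energy between the separate, relaxed molecules of the two sides at ωB97M-V/def2-TZVP//B3LYP-D3(BJ)/def2-SVP in the gas phase for the methyl member, -32.5 kcal/mol, is higher than that for the fluoro member, -41.6 kcal/mol.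

Does the C1-O6 distance at the transition state go along with the barrier in this pair?

In this pair the lower barrier in electronic energy above the separated molecules at ωB97M-V/def2-TZVP//B3LYP-D3(BJ)/def2-SVP in the gas phase goes with the longer C1-O6 distance at the transition state.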